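Start with the alkyne. In `[CH:3]#[C:6]Cc1ccc([N+](=O)[O-])cc1` the terminal carbon C3 carries only its hydrogen, while the inner carbon C6 carries a methylene group, and that methylene leads to a benzene ring with a nitro group at the opposite corner. The borane is `C[BH:7]C`: B7 carries two methyl groups and one hydrogen, H7. Written out with labels, the step is `O=[N+]([O-])c1ccc(C[C:6]#[CH:3])cc1.C[BH:7]C>>C[B:7](C)[C:6](Cc1ccc([N+](=O)[O-])cc1)=[CH2:3]`.

Reading across the arrow, boron ends up on C6, the carbon with the methylene, and H7 ends up on C3, the carbon that already has a hydrogen. So C6-B7 forms, C3-H7 forms and B7-H7 breaks: two new bonds, one lost. C6 and C3 are triple-bonded on the left and double-bonded on the right. The methylene, the ring, the nitro group and the two methyl groups on boron come through unchanged as drawn.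

The step drawn here, read from left to right, is a hydroboration of an alkyne by a free monomeric borane, boron and hydrogen adding to one side over four centres.

I have two questions. How high is the saddle point between these structures? And how much does that number differ from one level of theory to another, with the structures held as they are?

The saddle point and the minima on both sides were optimised at B3LYP-D3(BJ)/def2-SVP, and every other level in this account is a single point on that set of structures. Unless the sentence names something else, read every energy as electronic energy at B3LYP-D3(BJ)/def2-SVP in the gas phase and every barrier as measured from the separated molecules.

For this transfer of boron and hydrogen, the calculation gives a barrier of 1.2 kcal/mol in electronic energy above the separated molecules at B3LYP-D3(BJ)/def2-SVP in the gas phase. The same saddle point also has a barrier of 7.1 kcal/mol in electronic energy above the complex of the two partners at B3LYP-D3(BJ)/def2-SVP in the gas phase. Counted from the complex of the two partners the barrier in electronic energy at B3LYP-D3(BJ)/def2-SVP in the gas phase is 5.9 kcal/mol higher than counted from the separated molecules. Keep basis-set superposition in mind: with a double-zeta basis, partners that sit close use each other's basis functions, so the complex and the saddle point both come out a few kcal/mol too low relative to the separated molecules. Across the whole arrow the step has a reaction energy that comes to -53.8 kcal/mol in electronic energy between the separate, relaxed molecules of the two sides at B3LYP-D3(BJ)/def2-SVP in the gas phase.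

Now the other levels, one at a time. What does M06-2X/def2-TZVP make of these structures? That single point yields a barrier of 3.3 kcal/mol in electronic energy above the separated molecules at M06-2X/def2-TZVP//B3LYP-D3(BJ)/def2-SVP in the gas phase. In electronic energy in the gas phase, the change from B3LYP-D3(BJ)/def2-SVP to M06-2X/def2-TZVP//B3LYP-D3(BJ)/def2-SVP raises the barrier, counted from the separated molecules, by 2.1 kcal/mol. For the whole step it has a reaction energy that comes to -48.3 kcal/mol in electronic energy between the separate, relaxed molecules of the two sides at M06-2X/def2-TZVP//B3LYP-D3(BJ)/def2-SVP in the gas phase.

And what of ωB97X-D/def2-TZVP, on the same set of structures? This single point yields a barrier of 3.0 kcal/mol in electronic energy above the separated molecules at ωB97X-D/def2-TZVP//B3LYP-D3(BJ)/def2-SVP in the gas phase. In electronic energy in the gas phase, the change from B3LYP-D3(BJ)/def2-SVP to ωB97X-D/def2-TZVP//B3LYP-D3(BJ)/def2-SVP raises the barrier, counted from the separated molecules, by 1.8 kcal/mol. Its figure for the whole step is a reaction energy that comes to -51.5 kcal/mol in electronic energy between the separate, relaxed molecules of the two sides at ωB97X-D/def2-TZVP//B3LYP-D3(BJ)/def2-SVP in the gas phase.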